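Notes to self on this one, reading the atoms that react straight off `CC(=O)N(C)C[C@@:4]1([N:3](C)C)[N:2]=[N:1]1>>CC(=O)N(C)C[C:4][N:3](C)C.[N:2]#[N:1]`. C4 is the ring carbon of the reactant, and besides its two ring nitrogens it carries two groups. One is a dimethylamino group, bonded through N3, with both methyl groups on N3. The other is a methylene group, and that methylene carbon is bonded to the nitrogen of an amide. This amide nitrogen holds a methyl group and an acetyl group as well, which puts it two bonds from C4 and the carbonyl carbon three bonds from C4. N1 and N2 are bonded only to each other and to C4.

The step drawn here, read from left to right, is a loss of dinitrogen from a diazirine to a carbene.

Now the step itself, atom by atom. The ring of the reactant has three members, one carbon and two nitrogens, and the two nitrogens share a double bond. Two bonds break here, and they are the two ring bonds at the carbon: C4-N2 breaks and C4-N1 breaks. No bond forms between separate atoms in this step as drawn. N1 and N2 leave as `[N:2]#[N:1]`, and N2-N1 rises to a triple bond. The rest of the molecule remains as `CC(=O)N(C)C[C:4][N:3](C)C`, the carbene. In that structure C4 has two neighbours, N3 and the methylene carbon, and the ring is gone. C4-N3 is drawn as a single bond on both sides of the arrow. N3 keeps both of its methyl groups. The methylene carbon keeps its bond to the amide nitrogen, and the amide nitrogen keeps its methyl and acetyl groups. The acetyl carbonyl group is drawn the same on both sides. So one molecule goes in and two come out, the carbene and dinitrogen, and every atom other than N1 and N2 ends up in the carbene.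

Energies are electronic, at B3LYP-D3(BJ)/def2-SVP in the gas phase, counted from the minimum at the reactant end of the path; how far a bond has come means the share made of its change in Wiberg bond order between the path's two ends. This step's barrier is 16.0 kcal/mol and its reaction energy -16.8 kcal/mol. The saddle point has C4-N2 at 1.65 Å (bond order 0.76) and C4-N1 at 1.96 Å (bond order 0.52). There the two breaking bonds have come 31% of their way on the mean; in its class, 54 steps computed alike, the median is 37% and eight of ten lie between 31% and 42%: this step lies at the lower edge of that span, within a point of its end. Up to a reaction energy of +2.2 kcal/mol, their median, these steps make up the half with the lower reaction energies, with saddle points at a median of 35%; the other half at 41%: in this class the bonds have come less far at the saddle points of the steps with the lower reaction energies; this step is of the half with the lower reaction energies. Three classes computed alike, in the order of their median reaction energies, each with that median and with the median of how far the bonds have come at its saddle points: a 1,3-dipolar cycloaddition of a nitrile oxide to a thiocarbonyl group, 64 steps: -35.4 kcal/mol, 23%; a [2+2] cycloaddition of a ketene with an alkene to a cyclobutanone, 53 steps: -28.4 kcal/mol, 41%; this step's class, 54 steps: +2.2 kcal/mol, 37%. Within 6 points of the median of this step's class: there lie eight of ten or more of its steps, and so much a next step of the class has to allow for; less far the lower that next step's reaction energy. At the more reliable ωB97M-V/def2-TZVP the median reaction energy for this step's class would be about -3 kcal/mol in place of +2.2 kcal/mol, so over half of the steps counted for it are downhill, not uphill. At ωB97M-V/def2-TZVP the median reaction energy for the 1,3-dipolar cycloaddition of a nitrile oxide to a thiocarbonyl group would be about -45 kcal/mol in place of -35.4 kcal/mol.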